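`C=C[C:5](C)([N+:7]([O-:8])=[CH2:2])[CH3:9]`

Let us start with the bonds. C9-H9 breaks, C5-N7 breaks, and O8-H9 forms. That is the whole ledger of bonds made and broken, and we can read it straight off the reactant `C=C[C:5](C)([N+:7]([O-:8])=[CH2:2])[CH3:9]`.

Look at how the atoms are joined. C5 is a quaternary carbon: it carries a vinyl group, two methyl groups and N7. One of those methyl groups is C9, and H9 sits on it. N7 bears the formal positive charge, is double-bonded to the methylene carbon C2, and holds O8, which bears the formal negative charge. The chain of reacting atoms runs O8, N7, C5, C9, H9, so the oxygen and the hydrogen it picks up belong to the same molecule.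

When H9 has passed to O8 and N7 has left C5, the molecule has come apart into two. One fragment is `[OH:8][N:7]=[CH2:2]`, with the hydrogen now on oxygen. The other is `C=C[C:5](C)=[CH2:9]`, in which C5-C9 rises to a double bond next to the vinyl group that was there all along.

The saddle point for this step, and the minima on both sides of it, were optimised at B3LYP-D3(BJ)/def2-SVP; every other level we bring in is a single point on those structures. What we want to ask is this: how high is the barrier at the geometry's own level, and what does each of the other levels make of it? And what does the step cost from end to end?

A word on bookkeeping as we reach for an energy: unless something else is named, an energy here is an electronic energy at B3LYP-D3(BJ)/def2-SVP in the gas phase, and a barrier is counted from the minimum at the reactant end of the path.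

Taking the levels one after another, the barrier in electronic energy above the minimum at the reactant end of the path in the gas phase, always with the saddle point and the minima on both sides as optimised at B3LYP-D3(BJ)/def2-SVP, comes to 28.5 kcal/mol at B3LYP-D3(BJ)/def2-SVP, 35.6 kcal/mol at M06-2X/def2-TZVP and 34.7 kcal/mol at ωB97M-V/def2-TZVP.

Now the two ends of the path. At the geometry's own level we have a 7.7 kcal/mol reaction energy in electronic energy between the minima at the two ends of the path at B3LYP-D3(BJ)/def2-SVP in the gas phase. Next comes a 6.1 kcal/mol reaction energy in electronic energy between the minima at the two ends of the path at M06-2X/def2-TZVP//B3LYP-D3(BJ)/def2-SVP in the gas phase. The third entry is a 5.8 kcal/mol reaction energy in electronic energy between the minima at the two ends of the path at ωB97M-V/def2-TZVP//B3LYP-D3(BJ)/def2-SVP in the gas phase.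

Then the shifts in the barrier, in the same order of levels. Set against B3LYP-D3(BJ)/def2-SVP, M06-2X/def2-TZVP//B3LYP-D3(BJ)/def2-SVP raises the barrier, counted from the minimum at the reactant end of the path, by 7.1 kcal/mol, both in electronic energy in the gas phase. Set against B3LYP-D3(BJ)/def2-SVP, ωB97M-V/def2-TZVP//B3LYP-D3(BJ)/def2-SVP raises the barrier, counted from the minimum at the reactant end of the path, by 6.1 kcal/mol, both in electronic energy in the gas phase.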